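`[F-:9].c1ccc([CH2:6][F:2])cc1`

Two bonds carry this step: F9-C6 forms and C6-F2 breaks. The fluoride `[F-]` comes to the benzylic carbon C6 of `FCc1ccccc1`, and the fluorine F2 that C6 held goes off as fluoride. Written with labels the step is `[F-:9].c1ccc([CH2:6][F:2])cc1>>c1ccc([CH2:6][F:9])cc1.[F-:2]`. What comes out is the same pair of species that went in, with the two fluorines exchanged, so all that is of interest in this step is the height of the hill between them.

How high is that hill, and from where do we count it? A chemist who reads one number for a barrier needs to know what stands behind it. For what follows, barriers are counted from the separated molecules; the geometries were optimised in that medium too; unless something else is named they are given in electronic energy, in a conductor-like polarizable continuum model of acetonitrile, at ωB97M-V/def2-TZVP//B3LYP-D3(BJ)/ma-def2-SVP (with p functions on hydrogen).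

On that footing the calculation gives a barrier of 17.2 kcal/mol in electronic energy above the separated molecules at ωB97M-V/def2-TZVP//B3LYP-D3(BJ)/ma-def2-SVP (with p functions on hydrogen) in a conductor-like polarizable continuum model of acetonitrile.

There is a second place to start counting. What does the count look like once the two partners have come together? The same saddle point then shows a barrier of 19.8 kcal/mol in electronic energy above the complex of the two partners at ωB97M-V/def2-TZVP//B3LYP-D3(BJ)/ma-def2-SVP (with p functions on hydrogen) in a conductor-like polarizable continuum model of acetonitrile.

How far apart are the two starting points at the geometry's own level? There, the barrier in electronic energy at B3LYP-D3(BJ)/ma-def2-SVP (with p functions on hydrogen) in a conductor-like polarizable continuum model of acetonitrile counted from the complex of the two partners and that counted from the separated molecules lie 0.6 kcal/mol apart, which counts as about the same. One caution: in a basis of this size each partner borrows the other's basis functions once the two are close, which lowers the complex and the transition state by a few kcal/mol against the separated molecules (basis-set superposition).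

Next comes the method. The structures stay as they are, and only the energy on them is evaluated anew. Side by side, the barrier in electronic energy above the separated molecules in a conductor-like polarizable continuum model of acetonitrile, always with the saddle point and the minima on both sides as optimised at B3LYP-D3(BJ)/ma-def2-SVP (with p functions on hydrogen), comes to 19.1 kcal/mol at B3LYP-D3(BJ)/ma-def2-SVP (with p functions on hydrogen), 14.5 kcal/mol at B3LYP-D3(BJ)/def2-TZVP, 19.4 kcal/mol at ωB97X-D/def2-TZVP and 17.2 kcal/mol at ωB97M-V/def2-TZVP.

What does the medium around a bare fluoride do to the number? Three media were tried. For the one used throughout, going from the gas phase to a conductor-like polarizable continuum model of acetonitrile at B3LYP-D3(BJ)/ma-def2-SVP (with p functions on hydrogen), both on the geometries optimised in a conductor-like polarizable continuum model of acetonitrile, in electronic energy, raises the barrier, counted from the separated molecules, by 25.5 kcal/mol. In the second medium, going from the gas phase to a conductor-like polarizable continuum model of dichloromethane at B3LYP-D3(BJ)/ma-def2-SVP (with p functions on hydrogen), both on the geometries optimised in a conductor-like polarizable continuum model of acetonitrile, in electronic energy, raises the barrier, counted from the separated molecules, by 23.6 kcal/mol. For the third, going from the gas phase to a conductor-like polarizable continuum model of water at B3LYP-D3(BJ)/ma-def2-SVP (with p functions on hydrogen), both on the geometries optimised in a conductor-like polarizable continuum model of acetonitrile, in electronic energy, raises the barrier, counted from the separated molecules, by 25.8 kcal/mol.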